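Student: How much does the barrier for opening this four-membered ring depend on the level at which it is evaluated?

Tutor: Let us start with the bonds. In the reactant `[H]/N=C(/C)[C:3]1(C)[N:4]=[C:7](O)[CH2:5]1` the bond C3-C5 breaks. C7-C5 rises to a double bond, C7-N4 drops to a single bond, and C3-N4 rises to a double bond. The product is the open chain `[H]/N=C(C)\[C:3](C)=[N:4]\[C:7](O)=[CH2:5]`. C3 carries a methyl group and the carbon of the imine side chain, and it keeps both throughout. C7 carries the hydroxyl group, and C5 ends as a terminal methylene. Four atoms take part, C3, N4, C7 and C5, and at the saddle point these reacting atoms form a ring of four.

That much can be read from the structures. What remains open is a matter of energy. How high is the climb to the saddle point? Where does the open chain end up against the ring? And how much do these answers move when the level is changed while the geometries stay as they are?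

A word on conventions: the level is B3LYP-D3(BJ)/def2-SVP in the gas phase and the energies are given in electronic energy, unless something else is named; a barrier is counted from the minimum at the reactant end of the path. The saddle point and the two minima beside it were optimised once, and every other level is a single point on those structures.

At the geometry's own level the calculation gives a barrier of 33.3 kcal/mol in electronic energy above the minimum at the reactant end of the path at B3LYP-D3(BJ)/def2-SVP in the gas phase. For the energy of the ring opening it gives a reaction energy of -1.2 kcal/mol in electronic energy between the minima at the two ends of the path at B3LYP-D3(BJ)/def2-SVP in the gas phase.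

Now take the same functional with the dispersion term left out. As for the barrier, going from B3LYP-D3(BJ)/def2-SVP to B3LYP/def2-SVP//B3LYP-D3(BJ)/def2-SVP, in electronic energy in the gas phase, moves the barrier, counted from the minimum at the reactant end of the path, by 0.1 kcal/mol, which counts as about the same. The reaction energy comes out as a reaction energy of -1.9 kcal/mol in electronic energy between the minima at the two ends of the path at B3LYP/def2-SVP//B3LYP-D3(BJ)/def2-SVP in the gas phase.

Next comes another functional, with another basis set. Here going from B3LYP-D3(BJ)/def2-SVP to M06-2X/def2-TZVP//B3LYP-D3(BJ)/def2-SVP, in electronic energy in the gas phase, raises the barrier, counted from the minimum at the reactant end of the path, by 5.3 kcal/mol. For the open chain against the ring the calculation gives a reaction energy of 2.7 kcal/mol in electronic energy between the minima at the two ends of the path at M06-2X/def2-TZVP//B3LYP-D3(BJ)/def2-SVP in the gas phase.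

The third single point keeps that basis set and changes the functional once again. Here going from B3LYP-D3(BJ)/def2-SVP to ωB97M-V/def2-TZVP//B3LYP-D3(BJ)/def2-SVP, in electronic energy in the gas phase, raises the barrier, counted from the minimum at the reactant end of the path, by 5.5 kcal/mol. The calculation then gives a reaction energy of 4.5 kcal/mol in electronic energy between the minima at the two ends of the path at ωB97M-V/def2-TZVP//B3LYP-D3(BJ)/def2-SVP in the gas phase.

To set the four barriers side by side for your notes: with the saddle point and the minima on both sides kept as optimised at B3LYP-D3(BJ)/def2-SVP, the barrier in electronic energy above the minimum at the reactant end of the path in the gas phase comes to 33.4 kcal/mol at B3LYP/def2-SVP, 38.6 kcal/mol at M06-2X/def2-TZVP, 38.8 kcal/mol at ωB97M-V/def2-TZVP and 33.3 kcal/mol at B3LYP-D3(BJ)/def2-SVP.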